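`O=[C:7]=[CH:2]F.FC(F)[CH:1]=[O:8]`

Two bonds have to be made: C2-C1 forms between the end carbon of fluoroketene and the carbonyl carbon of difluoroacetaldehyde, and C7-O8 forms between the central carbon of fluoroketene and the carbonyl oxygen of the aldehyde. In the same step, C2-C7 drops to a single bond and C1-O8 drops to a single bond. The labelled reaction is `O=[C:7]=[CH:2]F.FC(F)[CH:1]=[O:8]>>O=[C:7]1[C@H:2](F)[C@H:1](C(F)F)[O:8]1`. Fluoroketene, `O=[C:7]=[CH:2]F`, is a short unbranched chain: its unlabelled oxygen is doubly bonded to C7, C7 is doubly bonded to C2, and C2 carries one fluorine and one hydrogen. C7 carries no further substituent. Difluoroacetaldehyde, `[O:8]=[CH:1]C(F)F`, has C1 as its formyl carbon: C1 carries one hydrogen, is doubly bonded to O8, and is joined to a difluoromethyl group, whose carbon bears two fluorines and one hydrogen. Fluorine therefore sits directly on the reacting atom C2 in one molecule, whereas in the other the two fluorines stand one carbon away from C1. The unlabelled oxygen on C7 is in none of the bonds that change. Every atom of both molecules appears in the product.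

The product, `O=[C:7]1[O:8][C@@H:1](C(F)F)[C@H:2]1F`, is a cyclic ester with a four-membered ring of three carbons and one oxygen. Going round this ring, the atoms are C7, C2, C1 and O8, and O8 is joined back to C7. C7 keeps its unlabelled oxygen, now the carbonyl oxygen of the ester, and O8 is the ring oxygen, with no substituent. C2 keeps its fluorine and its hydrogen, and C1 keeps its hydrogen and the difluoromethyl group. C2 and C1 are neighbours in the ring, so the fluorine and the difluoromethyl group end up on adjacent ring atoms. Both of these carbons are stereocentres in the product as drawn.

As drawn, this reaction is a [2+2] cycloaddition of a ketene with a carbonyl compound to a beta-lactone; a card of that class is counted over 36 such reactions that we have computed ourselves, each with a path that joins its two ends; all of them pair a monosubstituted ketene with an aliphatic aldehyde, and vary in the group on the ketene's end carbon and in the group that bears the formyl group. A barrier counts from the separated molecules; all energies are electronic, at ωB97M-V/def2-TZVP//B3LYP-D3(BJ)/def2-SVP in the gas phase. The card's barriers have a median of 17.1 kcal/mol; eight of ten lie between 11.7 kcal/mol and 22.3 kcal/mol. With each member left out in turn, the median of the others misses its barrier by 3.3 kcal/mol on the mean and comes within two kcal/mol for 44% of them. This reaction's own estimate, made without it, is 17.2 kcal/mol. Its calculated barrier is 12.3 kcal/mol. That lies inside the span of the card's middle eight tenths. At 4.9 kcal/mol too high, the estimate's miss is larger than the card's mean error of 3.3 kcal/mol. At the saddle point, for C2-C1 eight of ten of the card's reactions have 2.17 Å to 2.48 Å, the card estimates 2.29 Å, and the calculation gives 2.31 Å; for C7-O8 eight of ten of the card's reactions have 1.66 Å to 1.99 Å, the card estimates 1.87 Å, and the calculation gives 1.97 Å. As judged by how far its bonds have changed, the saddle point is early.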